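I start with the groups on the reacting atoms in `C1CC1[N+:2](=[CH2:8])[O-:6].CN(C)C(=O)[C:3]#[CH:7]>>CN(C)C(=O)[C:3]1=[CH:7][O:6][N:2](C2CC2)[CH2:8]1`. N2 carries the cyclopropyl ring, O6 and the methylene C8. N2 has the positive formal charge and O6 the negative one. C3 carries the dimethylamide group, and C7 is the alkyne end with its one hydrogen. C8-C3 forms and O6-C7 forms, so a five-membered ring closes. That ring holds O6, N2, C8, C3 and C7. The amide stays on C3, next to C8, and the cyclopropyl ring stays on N2. C3 and C7 are joined by a double bond in the product, and the N2-C8 double bond drops to a single bond. That settles the atoms.

The step drawn here, read from left to right, is a 1,3-dipolar cycloaddition of a nitrone to an alkyne.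

Now the reasoning from the structures alone. The forecaster expected the amide to lower the barrier against a bare alkyne. It reasoned that a tertiary amide would be a weaker activator because the nitrogen lone pair would donate back into the carbonyl. The cyclopropyl group was thought to be too small to hinder the approach. The forecaster expected the step to release energy because two new single bonds would replace pi bonds. It reasoned that conjugation of the amide with the new ring double bond should add some stabilisation.

Now I need numbers. The level is ωB97M-V/def2-TZVP//B3LYP-D3(BJ)/def2-SVP in the gas phase, the energies are given in electronic energy and a barrier is counted from the separated molecules, unless something else is named. The climb itself comes out as a barrier of 9.9 kcal/mol above the separated molecules, in electronic energy at ωB97M-V/def2-TZVP//B3LYP-D3(BJ)/def2-SVP in the gas phase. The blind forecast of 14.0 kcal/mol for the barrier in electronic energy above the separated molecules at ωB97M-V/def2-TZVP//B3LYP-D3(BJ)/def2-SVP in the gas phase proved 4.1 kcal/mol too high.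

I commit to that zero for now, but it is one of two. A second starting point gives a barrier of 15.2 kcal/mol above the complex of the two partners, in electronic energy at ωB97M-V/def2-TZVP//B3LYP-D3(BJ)/def2-SVP in the gas phase. I compare the two zeros once more on the geometry's own footing.

Counted from the complex of the two partners the barrier in electronic energy at B3LYP-D3(BJ)/def2-SVP in the gas phase is 6.9 kcal/mol higher than counted from the separated molecules. Keep basis-set superposition in mind: with a double-zeta basis, partners that sit close use each other's basis functions, so the complex and the saddle point both come out a few kcal/mol too low relative to the separated molecules.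

Next I keep the geometries and change the method. With the saddle point and the minima on both sides kept as optimised at B3LYP-D3(BJ)/def2-SVP, the barrier in electronic energy above the separated molecules in the gas phase comes to 5.2 kcal/mol at B3LYP-D3(BJ)/def2-SVP, 9.8 kcal/mol at M06-2X/6-311+G(d,p), 3.6 kcal/mol at PBE0-D3(BJ)/def2-SVP, 7.3 kcal/mol at ωB97X-D/def2-SVP and 9.9 kcal/mol at ωB97M-V/def2-TZVP. Taking the shifts one at a time, set against B3LYP-D3(BJ)/def2-SVP, M06-2X/6-311+G(d,p)//B3LYP-D3(BJ)/def2-SVP raises the barrier, counted from the separated molecules, by 4.6 kcal/mol; both barriers are in electronic energy in the gas phase. In turn, set against B3LYP-D3(BJ)/def2-SVP, PBE0-D3(BJ)/def2-SVP//B3LYP-D3(BJ)/def2-SVP lowers the barrier, counted from the separated molecules, by 1.6 kcal/mol; both barriers are in electronic energy in the gas phase. Last, set against B3LYP-D3(BJ)/def2-SVP, ωB97X-D/def2-SVP//B3LYP-D3(BJ)/def2-SVP raises the barrier, counted from the separated molecules, by 2.1 kcal/mol; both barriers are in electronic energy in the gas phase.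

That leaves the question of where the step leads. The path ends with a -45.1 kcal/mol reaction energy between the minima at the two ends of the path, in electronic energy at ωB97M-V/def2-TZVP//B3LYP-D3(BJ)/def2-SVP in the gas phase. The geometry's own method has a -43.2 kcal/mol reaction energy between the minima at the two ends of the path, in electronic energy at B3LYP-D3(BJ)/def2-SVP in the gas phase. The two sides stand at a -53.0 kcal/mol reaction energy between the separate, relaxed molecules of the two sides, in electronic energy at ωB97M-V/def2-TZVP//B3LYP-D3(BJ)/def2-SVP in the gas phase. The blind forecast of -45.0 kcal/mol for the reaction energy in electronic energy between the separate, relaxed molecules of the two sides at ωB97M-V/def2-TZVP//B3LYP-D3(BJ)/def2-SVP in the gas phase proved 8.0 kcal/mol too high.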